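`N#C[C:9](=[CH2:2])[CH:8](N)[NH2:7]`

Reading the drawing for what sits at the reacting atoms: C9 bears a cyano group and a double bond to the methylene end C2, and its neighbour C8 bears one hydrogen and two amino groups, the labelled N7 and an unlabelled one. The step as drawn: `N#C[C:9](=[CH2:2])[CH:8](N)[NH2:7]>>N#C[C:9]1([NH2:7])[CH2:2][CH:8]1N`. A carbon-carbon bond forms, a carbon-nitrogen bond forms, a carbon-nitrogen bond breaks and a carbon-carbon double bond becomes a single bond: this pattern the step shares with the other members of its class, steps that start from one molecule, all from two public data sets, all recomputed alike. In the steps of one class the same bonds change and the same ones share an atom; the members have at most 10 non-hydrogen atoms. The reactant is one open-chain molecule: a carbon-carbon double bond with the cyano group on its inner carbon, and a carbon holding two nitrogens right next to that inner carbon. C2 and C8 each bond to C9, with no bond between them, and N7 is bonded to C8 alone. C8-N7 breaks and C9-N7 forms, which hands N7 from C8 to the neighbouring carbon C9. C8-C2 is a new bond between the methylene end and the carbon that held both nitrogens, and C9-C2 drops to a single bond. At the saddle point the reacting atoms form a ring of four atoms. New in the product is a three-membered carbon ring of C2, C8 and C9: C9 now bears the cyano group and N7, C2 is a ring methylene, and C8 bears one hydrogen and the remaining amino group. Counted from the minimum at the reactant end of the path: electronic energies, gas phase, geometries from B3LYP-D3(BJ)/def2-SVP throughout. This step's barrier reads 70.3 kcal/mol at B3LYP-D3(BJ)/def2-SVP and 73.2 kcal/mol at ωB97M-V/def2-TZVP, a move by +2.9 kcal/mol. Of its class 182 steps are computed alike: for them that move has a median of -1.7 kcal/mol, and eight of ten lie between -3.8 kcal/mol and +2.4 kcal/mol: this step lies over the upper end of that span. The class moves by -1.7 kcal/mol in the median, by less than its allowance; on a single step the median may help or not; the barrier at ωB97M-V/def2-TZVP of a next step computed alike is estimated by its barrier at B3LYP-D3(BJ)/def2-SVP with the class's median added, give or take 4.1 kcal/mol: of the steps counted, eight of ten or more bear that out. Taken as it is, this step's barrier at B3LYP-D3(BJ)/def2-SVP misses the one at ωB97M-V/def2-TZVP by 2.9 kcal/mol; adding the median gives 68.6 kcal/mol and leaves 4.6 kcal/mol: outside the allowance; for this one step adding the median widens the miss. The 182 steps counted include this step.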